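How high is the barrier when this ketene meets this aldehyde, given that I keep seeing several different numbers for it?

Start with what the drawings show. One partner is `C[CH:1]=[C:5]=O`: C1 carries a methyl group and a hydrogen and is doubly bonded to C5, which carries an oxygen. The other is `FC(F)(F)[CH:2]=[O:4]`: C2 carries a trifluoromethyl group and a hydrogen and is doubly bonded to O4. The product, `C[C@H:1]1[C:5](=O)[O:4][C@H:2]1C(F)(F)F`, has a four-membered ring with a carbonyl group in it. C1-C2 is a new bond and C5-O4 is a new bond, while C1-C5 drops to a single bond and C2-O4 drops to a single bond.

The forecaster reasoned that the trifluoromethyl group would make C2 a stronger target for C1. The methyl group on C1 should help in the same direction by making that end a better nucleophile. The barrier should therefore come out below that of a plain aldehyde case. Some cost should remain from the orbital geometry that the approach demands with no catalyst.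

The forecaster argued that swapping two pi bonds for two new single bonds would release energy. The four-membered ring should hand some of that back, and the trifluoromethyl group should weaken the new carbon-oxygen linkage. The net release was expected to stay limited.

Now for the height itself. What follows is electronic energy at ωB97M-V/def2-TZVP on geometries from B3LYP-D3(BJ)/def2-SVP in the gas phase wherever nothing else is named, with each barrier counted from the separated molecules. For this saddle point the calculation gives a barrier of 17.7 kcal/mol in electronic energy above the separated molecules at ωB97M-V/def2-TZVP//B3LYP-D3(BJ)/def2-SVP in the gas phase. The blind forecast of 18.0 kcal/mol for the barrier in electronic energy above the separated molecules at ωB97M-V/def2-TZVP//B3LYP-D3(BJ)/def2-SVP in the gas phase lies 0.3 kcal/mol over the calculated value and counts as a hit.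

That is the bare electronic figure, and the other kinds of energy stand beside it. Zero-point energy comes next, with a barrier of 19.1 kcal/mol in electronic energy with zero-point energy above the separated molecules at ωB97M-V/def2-TZVP//B3LYP-D3(BJ)/def2-SVP in the gas phase. Enthalpy then brings a barrier of 18.3 kcal/mol in enthalpy above the separated molecules at ωB97M-V/def2-TZVP//B3LYP-D3(BJ)/def2-SVP in the gas phase. Free energy is the next kind, and it brings a barrier of 31.9 kcal/mol in free energy (harmonic, 1 atm) above the separated molecules at ωB97M-V/def2-TZVP//B3LYP-D3(BJ)/def2-SVP in the gas phase. Going from electronic energy to free energy (harmonic, 1 atm) at B3LYP-D3(BJ)/def2-SVP in the gas phase raises the barrier, counted from the separated molecules, by 14.2 kcal/mol.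

The treatment of low modes after Grimme gives each vibration an entropy between that of a harmonic oscillator and that of a free rotor, closer to the rotor the softer the vibration, while zero-point energy and enthalpy stay harmonic. With this treatment the calculation reaches a barrier of 32.2 kcal/mol in free energy (low modes after Grimme, 1 atm) above the separated molecules at ωB97M-V/def2-TZVP//B3LYP-D3(BJ)/def2-SVP in the gas phase.

The standard state is the final choice. On the harmonic side the saddle point stands at a barrier of 30.0 kcal/mol in free energy (harmonic, 1 M) above the separated molecules at ωB97M-V/def2-TZVP//B3LYP-D3(BJ)/def2-SVP in the gas phase. The low-mode treatment brings a barrier of 30.3 kcal/mol in free energy (low modes after Grimme, 1 M) above the separated molecules at ωB97M-V/def2-TZVP//B3LYP-D3(BJ)/def2-SVP in the gas phase.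

The other end of the step remains, and for the product the calculation arrives at a reaction energy of -40.0 kcal/mol in electronic energy between the separate, relaxed molecules of the two sides at ωB97M-V/def2-TZVP//B3LYP-D3(BJ)/def2-SVP in the gas phase. The blind forecast of -20.0 kcal/mol for the reaction energy in electronic energy between the separate, relaxed molecules of the two sides at ωB97M-V/def2-TZVP//B3LYP-D3(BJ)/def2-SVP in the gas phase lies 20.0 kcal/mol over the calculated value.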